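Question: for the ring contraction `C[C:9]1=[C:6](N)N[C:1](=O)[C:2]1=[O:5]>>C[C:9](=[C:2]=[O:5])[C@@:6]1(N)N[C:1]1=O`, how high is the barrier at each of four levels of theory, and how does it move when the level changes?

At the saddle point the reacting atoms form a ring of four atoms, with C1, C2, C9 and C6 as its members. The reactant `C[C:9]1=[C:6](N)N[C:1](=O)[C:2]1=[O:5]` is drawn as a ring of five atoms in which C1 and C2 are neighbouring carbonyl carbons, C2 is bonded to C9, and C9 is doubly bonded to C6, the carbon that bears the amino group. In the product `C[C:9](=[C:2]=[O:5])[C@@:6]1(N)N[C:1]1=O` C1-C2 breaks and C1-C6 forms. C6, the ring nitrogen and C1 then make up a ring of three atoms. C6-C9 drops to a single bond and C2-C9 rises to a double bond, so C9, C2 and O5 stand as a cumulated chain outside the small ring.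

All structures, the saddle point and the minima on both sides, were optimised at B3LYP-D3(BJ)/def2-SVP; each of the other levels is a single point on those structures. What barrier does each level assign to this step? What reaction energy goes with it? By how much does the barrier move against the level of the geometries?

A convention comes before any energy: energies are given in electronic energy at B3LYP-D3(BJ)/def2-SVP in the gas phase, unless something else is named, and a barrier is counted from the minimum at the reactant end of the path.

As for the barriers, the barrier in electronic energy above the minimum at the reactant end of the path in the gas phase, always with the saddle point and the minima on both sides as optimised at B3LYP-D3(BJ)/def2-SVP, comes to 81.7 kcal/mol at B3LYP-D3(BJ)/def2-SVP, 81.2 kcal/mol at B3LYP/def2-SVP, 83.4 kcal/mol at M06-2X/def2-TZVP and 83.4 kcal/mol at ωB97M-V/def2-TZVP.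

The reaction energies are taken in the same order of levels. The geometry's own level yields a 60.7 kcal/mol reaction energy in electronic energy between the minima at the two ends of the path at B3LYP-D3(BJ)/def2-SVP in the gas phase. Next comes a 60.3 kcal/mol reaction energy in electronic energy between the minima at the two ends of the path at B3LYP/def2-SVP//B3LYP-D3(BJ)/def2-SVP in the gas phase. The third level returns a 54.8 kcal/mol reaction energy in electronic energy between the minima at the two ends of the path at M06-2X/def2-TZVP//B3LYP-D3(BJ)/def2-SVP in the gas phase. The fourth has a 56.4 kcal/mol reaction energy in electronic energy between the minima at the two ends of the path at ωB97M-V/def2-TZVP//B3LYP-D3(BJ)/def2-SVP in the gas phase.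

Now the shifts of the barrier. Set against B3LYP-D3(BJ)/def2-SVP, B3LYP/def2-SVP//B3LYP-D3(BJ)/def2-SVP moves the barrier, counted from the minimum at the reactant end of the path, by 0.5 kcal/mol, which counts as about the same, both in electronic energy in the gas phase. Set against B3LYP-D3(BJ)/def2-SVP, M06-2X/def2-TZVP//B3LYP-D3(BJ)/def2-SVP raises the barrier, counted from the minimum at the reactant end of the path, by 1.7 kcal/mol, both in electronic energy in the gas phase. Set against B3LYP-D3(BJ)/def2-SVP, ωB97M-V/def2-TZVP//B3LYP-D3(BJ)/def2-SVP raises the barrier, counted from the minimum at the reactant end of the path, by 1.7 kcal/mol, both in electronic energy in the gas phase.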